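I start with what is drawn in `C1CC1/[CH:3]=[CH:9]/[O:5][CH2:1][CH:6]=[CH2:8]`. A cyclopropyl ring sits on C3. C3 is doubly bonded to C9, and C9 carries O5. O5 is tied to the methylene C1, which leads on to C6 and the terminal C8. No other group stands on C1, C6 or C8. The product is `C1CC1[C@@H:3]([CH2:8][CH:6]=[CH2:1])[CH:9]=[O:5]`. C3-C8 forms. O5-C1 breaks. C9 ends as an aldehyde carbon and C3 becomes a stereocentre. At the saddle point the reacting atoms form a ring of six atoms, in a boat shape.

How high should this be? The forecaster reasoned that a boat would cost extra over a chair because the two partial pi systems eclipse. It thought the cyclopropyl group would help the transition state slightly by donating into the vinyl ether, and that it might pay some of that back against the allyl end. The forecaster argued that the bare allyl part should leave the barrier near that of the parent system. For the reaction energy, the forecaster expected a clear release, since a strong carbonyl and a new carbon-carbon single bond would replace the ether bond and a carbon-carbon pi bond.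

Now I need a convention: barriers are counted from the reactant at its lowest located minimum; unless something else is named they are given in electronic energy, in the gas phase, at ωB97M-V/def2-TZVP//B3LYP-D3(BJ)/def2-SVP. For this boat saddle point I get a barrier of 36.5 kcal/mol in electronic energy above the reactant at its lowest located minimum at ωB97M-V/def2-TZVP//B3LYP-D3(BJ)/def2-SVP in the gas phase. On the height of the climb: the blind forecast of 35.0 kcal/mol for the barrier in electronic energy above the reactant at its lowest located minimum at ωB97M-V/def2-TZVP//B3LYP-D3(BJ)/def2-SVP in the gas phase lies 1.5 kcal/mol under the calculated value and counts as a hit. The blind forecast of -18.0 kcal/mol for the reaction energy in electronic energy between the separate, relaxed molecules of the two sides at ωB97M-V/def2-TZVP//B3LYP-D3(BJ)/def2-SVP in the gas phase lies 0.6 kcal/mol under the calculated value and counts as a hit.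

Next I change the kind of energy, step by step. With vibrations at rest counted in, going from electronic energy to electronic energy with zero-point energy at B3LYP-D3(BJ)/def2-SVP in the gas phase lowers the barrier, counted from the reactant at its lowest located minimum, by 1.7 kcal/mol. One step on, going from electronic energy to enthalpy at B3LYP-D3(BJ)/def2-SVP in the gas phase lowers the barrier, counted from the reactant at its lowest located minimum, by 2.0 kcal/mol. Then going from electronic energy to free energy (harmonic, 1 atm) at B3LYP-D3(BJ)/def2-SVP in the gas phase moves the barrier, counted from the reactant at its lowest located minimum, by 0.6 kcal/mol, which counts as about the same. With the soft vibrations treated otherwise, the calculation has a barrier of 35.6 kcal/mol in free energy (low modes after Grimme, 1 atm) above the reactant at its lowest located minimum at ωB97M-V/def2-TZVP//B3LYP-D3(BJ)/def2-SVP in the gas phase. The standard state of a free energy for dissolved species is a fixed concentration of one mole per litre in place of a fixed gas pressure. In that state I find a barrier of 35.9 kcal/mol in free energy (harmonic, 1 M) above the reactant at its lowest located minimum at ωB97M-V/def2-TZVP//B3LYP-D3(BJ)/def2-SVP in the gas phase.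

I keep the geometries and swap the level: the barrier in electronic energy above the reactant at its lowest located minimum in the gas phase, always with the saddle point and the minima on both sides as optimised at B3LYP-D3(BJ)/def2-SVP, comes to 29.6 kcal/mol at B3LYP-D3(BJ)/def2-SVP, 31.8 kcal/mol at B3LYP/6-31G(d), 36.4 kcal/mol at M06-2X/6-311+G(d,p), 37.2 kcal/mol at ωB97X-D/def2-SVP and 36.5 kcal/mol at ωB97M-V/def2-TZVP. Against the geometry's own level, set against B3LYP-D3(BJ)/def2-SVP, B3LYP/6-31G(d)//B3LYP-D3(BJ)/def2-SVP raises the barrier, counted from the reactant at its lowest located minimum, by 2.2 kcal/mol, both in electronic energy in the gas phase. Likewise, set against B3LYP-D3(BJ)/def2-SVP, M06-2X/6-311+G(d,p)//B3LYP-D3(BJ)/def2-SVP raises the barrier, counted from the reactant at its lowest located minimum, by 6.9 kcal/mol, both in electronic energy in the gas phase. Finally, set against B3LYP-D3(BJ)/def2-SVP, ωB97X-D/def2-SVP//B3LYP-D3(BJ)/def2-SVP raises the barrier, counted from the reactant at its lowest located minimum, by 7.6 kcal/mol, both in electronic energy in the gas phase.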